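`C/[CH:6]=[CH:4]/[O:5][B:7](C)C.C[CH:2]=[O:3]`

Take the bonds C6-C2, B7-O3 and O5-B7 in this reaction, `C/[CH:6]=[CH:4]/[O:5][B:7](C)C.C[CH:2]=[O:3]>>C[C@H:6]([CH:4]=[O:5])[C@@H:2](C)[O:3][B:7](C)C`: which of them do you make, and which do you break? As drawn, from left to right, this step is an aldol addition of a boron enolate to an aldehyde over a ring of six in which boron passes from the enolate's oxygen to the aldehyde's. You make two: C6-C2 and B7-O3 are new on the product side. You break one: O5-B7 is gone. What do you have on the left? One molecule is the boron enolate, in which O5 links C4 to B7, and B7 carries two methyl groups. C4 bears a hydrogen and is joined by a double bond to C6, which bears a methyl group and a hydrogen; that methyl group and O5 stand on opposite sides of the double bond. The other molecule is acetaldehyde, whose carbon C2 bears a methyl group and a hydrogen and is double-bonded to O3. And on the right? You have a single molecule, an aldehyde. C4-O5 rises to a double bond, and C4 is the aldehyde carbon. C6-C4 drops to a single bond, and so does O3-C2. C6 is a stereocentre bearing a methyl group, a hydrogen, C4 and C2. C2 is a second stereocentre, bearing a methyl group, a hydrogen, C6 and O3, and O3 is bonded to B7 with its two methyl groups. One set of geometries, optimised at B3LYP-D3(BJ)/def2-SVP, serves both levels; the energies are electronic, in the gas phase; each reaction energy is taken between the separate, relaxed molecules of the two sides. The reaction energy of this step is -25.1 kcal/mol at B3LYP-D3(BJ)/def2-SVP, -20.4 kcal/mol at B3LYP-D3(BJ)/def2-TZVP: the reaction energy shifts by +4.7 kcal/mol. Among the 54 steps counted for this class, the shift has a median of +4.9 kcal/mol, eight of ten from +3.9 kcal/mol to +5.6 kcal/mol; this step is among those counted and lies inside that span. For a further step in this class, its reaction energy at B3LYP-D3(BJ)/def2-SVP plus 4.9 kcal/mol stands for the one at B3LYP-D3(BJ)/def2-TZVP, give or take 1.0 kcal/mol, as far as that span reaches from the median; the margin tells how well the one level can stand in for the other in this class, not how accurate either is. For this step the rule yields -25.1 kcal/mol plus 4.9 kcal/mol, that is -20.2 kcal/mol; at B3LYP-D3(BJ)/def2-TZVP the calculation gives -20.4 kcal/mol, 0.2 kcal/mol away, inside the margin.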